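Which bonds have to be made and broken in `C/[C:8](O)=[C:4](/C)[CH2:6]N.[O:1]=[CH2:3]>>C[C:8](O)([CH2:3][OH:1])/[C:4](C)=[CH:6]/N`? C8-C3 forms and O1-H6 forms, while C6-H6 breaks. Three others change order as drawn: C8-C4 drops to a single bond, C4-C6 rises to a double bond, and C3-O1 drops to a single bond. So H6 moves from C6 to O1, and C3 ends up bonded to C8.

Where do these changes meet? At the saddle point the reacting atoms form a ring of six atoms: C8, C3, O1, H6, C6 and C4.

At which level was that structure found? The saddle point and the minima on both sides were optimised at B3LYP-D3(BJ)/def2-SVP. Every other level used for this step is a single point on those geometries.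

How high is the barrier at the geometry's own level? Unless something else is named, an energy here is an electronic energy at B3LYP-D3(BJ)/def2-SVP in the gas phase, and a barrier is counted from the separated molecules. On that basis the calculation gives a barrier of 19.2 kcal/mol in electronic energy above the separated molecules at B3LYP-D3(BJ)/def2-SVP in the gas phase.

What part does the dispersion term play in this number? At B3LYP-D3(BJ)/def2-SVP, in electronic energy, the D3(BJ) dispersion term lowers the barrier, counted from the separated molecules, by 6.0 kcal/mol. With the term left out, those geometries yield a barrier of 25.2 kcal/mol in electronic energy above the separated molecules at B3LYP/def2-SVP//B3LYP-D3(BJ)/def2-SVP in the gas phase.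

What does M06-2X/def2-TZVP give for this saddle point? On those geometries the answer comes to a barrier of 24.8 kcal/mol in electronic energy above the separated molecules at M06-2X/def2-TZVP//B3LYP-D3(BJ)/def2-SVP in the gas phase. In electronic energy in the gas phase, the change from B3LYP-D3(BJ)/def2-SVP to M06-2X/def2-TZVP//B3LYP-D3(BJ)/def2-SVP raises the barrier, counted from the separated molecules, by 5.6 kcal/mol.

And what does ωB97M-V/def2-TZVP give? On the same geometries the answer comes to a barrier of 26.1 kcal/mol in electronic energy above the separated molecules at ωB97M-V/def2-TZVP//B3LYP-D3(BJ)/def2-SVP in the gas phase. In electronic energy in the gas phase, the change from B3LYP-D3(BJ)/def2-SVP to ωB97M-V/def2-TZVP//B3LYP-D3(BJ)/def2-SVP raises the barrier, counted from the separated molecules, by 6.9 kcal/mol.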